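`CC[C:10]([CH-:9][N+:7](C)=[CH2:8])=[C:1](C)[CH3:6]>>CC/[C:10](=[CH:9]/[N:7](C)[CH3:8])[C:1](C)=[CH2:6]`

`CC(=O)[C:10]([CH-:9][N+:7](C)=[CH2:8])=[C:1](C)[CH3:6]>>CC(=O)/[C:10](=[CH:9]/[N:7](C)[CH3:8])[C:1](C)=[CH2:6]`

Each of the two reactions drawn here, read from left to right, is a [1,6] shift of hydrogen from a methyl group, cis to the dipole on the far carbon of the vinyl group, to the methylene end of a vinyl azomethine ylide, giving an N-methyl-1-aminodiene.

The two starting materials differ at one place: C10 carries an ethyl group in the ethyl member and an acetyl group in the acetyl member, a ketone attached through its carbonyl carbon. The rest of the drawing is the same in both. Each molecule is a neutral ylide with separated charges: N7 carries the plus charge, along with a methyl group and a double bond to the methylene carbon C8, and C9 carries the minus charge. C9 is joined to C10, and C10 is double-bonded to C1, which holds two methyl groups, one of them C6. In both members H6 leaves C6 and lands on C8: the H6-C6 bond breaks and the H6-C8 bond forms. Along the chain between those two carbons, C6-C1 rises to a double bond, C1-C10 drops to a single bond, C10-C9 rises to a double bond and N7-C8 drops to a single bond. The changed group stands on C10, two bonds from C6 and three from C8. Each product is a neutral diene, with double bonds at C9-C10 and C1-C6, a dimethylamino nitrogen on C9, and the ethyl or acetyl group still on C10.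

For either member a barrier is the height above the reactant at its lowest located minimum; one set of geometries, from the gas phase, serves both media; all barriers here are electronic energies from one level, B3LYP-D3(BJ)/def2-SVP; at 1.0 kcal/mol or less a gap counts as too close to call.

In the gas phase one finds a barrier of 4.1 kcal/mol for the ethyl member and of 2.8 kcal/mol for the acetyl member; between the two lies a gap of 1.3 kcal/mol, the acetyl member being the lower.

In a conductor-like polarizable continuum model of acetonitrile, the ethyl member has a barrier of 4.4 kcal/mol and the acetyl member one of 2.7 kcal/mol; between the two lies a gap of 1.7 kcal/mol, the acetyl member being the lower.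

Set against the gas phase, the conductor-like model of acetonitrile moves the ethyl member's barrier by +0.3 kcal/mol and the acetyl member's by -0.1 kcal/mol; with its sign, as the acetyl member's barrier less the ethyl member's, the gap reads -1.3 kcal/mol and then -1.7 kcal/mol: a move of 0.4 kcal/mol.

With 41 pairs of 49 reactions of this class counted, a barrier's move has a median size of 0.4 kcal/mol, a gap's move one of 0.3 kcal/mol, and eight of ten gaps move by no more than 0.5 kcal/mol; the order that is called in the gas phase, in 23 pairs, stands in the conductor-like model of acetonitrile in 22, is turned round in none and is too close to call in 1; the count takes in this pair too.

Turning to a further pair of the class, what the gap is in the gas phase serves as the estimate in the conductor-like model of acetonitrile, and eight of ten stay within 0.5 kcal/mol of that; against a gap's 0.3 kcal/mol, a barrier's own median move is 0.4 kcal/mol: more, but not twice as much; the 0.5 kcal/mol comes from the spread of the gaps' moves and says nothing of the error of the continuum model.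

This pair's gap moves by 0.4 kcal/mol, within the allowance of 0.5 kcal/mol; and the order stands: the lower barrier is the acetyl member's in the gas phase and in the conductor-like model of acetonitrile.

How often such an estimate holds was counted on some computed cases of the class; for further cases it may hold less often.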